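Drawn as `C[Si](C)(C)[C-:8]([CH:9]=[CH2:5])[N+:4]#[C:7]C>>C[Si](C)(C)[C:8]1=[CH:9][CH2:5][C:7](C)=[N:4]1`, the step starts from a molecule whose carbon C8 carries three groups: a trimethylsilyl group, a vinyl group made up of C9 and C5, and the nitrogen N4. The step drawn here, read from left to right, is a 1,5-electrocyclisation of a C-vinyl nitrile ylide.

In the reactant, C8 bears the formal negative charge and N4 the formal positive charge, and these two atoms are directly bonded. N4 is joined to C7 by a triple bond, and C7 carries a methyl group. The reacting atoms therefore form an open chain, C5, C9, C8, N4, C7, whose two ends are unbonded. The silicon atom is attached to C8 and to three methyl groups; it stands outside this chain, and none of its bonds changes. C9 carries one hydrogen, C5, the methylene end of the vinyl group, carries two, and neither C8 nor C7 carries any.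

The two ends of the chain are the atoms that meet: C7-C5 forms, the one bond that forms in this step, and no bond breaks. C9-C5 drops to a single bond, C8-C9 rises to a double bond, and the triple bond C7-N4 becomes a double bond. The product is a neutral five-membered ring of C8, C9, C5, C7 and N4, with the trimethylsilyl group on C8, the methyl group on C7 and a ring methylene at C5.

Gas phase, electronic energies, barriers from the reactant at its lowest located minimum; the geometries come from B3LYP-D3(BJ)/def2-SVP. From M06-2X/def2-TZVP to ωB97M-V/def2-TZVP this step's barrier goes from 14.6 kcal/mol to 11.3 kcal/mol: by -3.3 kcal/mol. The 65 steps of its class computed alike show -2.8 kcal/mol in the median for that change, eight of ten between -3.2 kcal/mol and -2.6 kcal/mol: this step lies under the lower end of that span. For a next step of this class computed alike: add the class's median to the barrier at M06-2X/def2-TZVP and allow for 0.4 kcal/mol: in eight of ten or more of these steps the sum lay that near the barrier at ωB97M-V/def2-TZVP. On this step itself 14.6 kcal/mol with the median added gives 11.8 kcal/mol, 0.5 kcal/mol from the 11.3 kcal/mol at ωB97M-V/def2-TZVP: outside that allowance; without the median added the miss is 3.3 kcal/mol; this step is one of the 65 steps counted.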